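The question is how far the barrier of the step below differs from level to level of theory while the optimised structures stay the same.

The reaction as drawn is `c1ccc([C:2]#[N+:8][S-:1])cc1.C[C:6]#[C:3]CO>>C[c:6]1[c:2](-c2ccccc2)[n:8][s:1][c:3]1CO`. A phenyl group sits on C2, which is joined by a triple bond to N8, and N8 carries S1. N8 bears the formal positive charge and S1 the formal negative one. On the other side of the plus sign stands a chain: C6 carries a methyl group, C3 carries a hydroxymethyl group, and a triple bond joins C6 and C3. Reading across the arrow, C2-C6 and S1-C3 are new bonds, so two bonds form and a ring closes. The ring of the product holds five atoms: S1, N8, C2, C6 and C3. The phenyl group stays on C2, the methyl group on C6 and the hydroxymethyl group on C3. C2-N8 and C6-C3, drawn as triple bonds on the left, stand in that ring on the right.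

As drawn, from left to right, this step is a 1,3-dipolar cycloaddition of a nitrile sulfide to an alkyne.

The saddle point and the minima on both sides were optimised at B3LYP-D3(BJ)/def2-SVP, and every other level here is a single point on those structures. What barrier does the geometry's own level give? What do the other levels give for the same structures? And by how much does each of them differ from the geometry's own level?

Unless something else is named, barriers are counted from the separated molecules and given in electronic energy, in the gas phase, at B3LYP-D3(BJ)/def2-SVP. For the saddle point as found, the calculation gives a barrier of 8.9 kcal/mol in electronic energy above the separated molecules at B3LYP-D3(BJ)/def2-SVP in the gas phase. The series of levels runs one functional after another and, within each, one basis set after another. Next stands a barrier of 8.8 kcal/mol in electronic energy above the separated molecules at B3LYP-D3(BJ)/6-31G(d)//B3LYP-D3(BJ)/def2-SVP in the gas phase. The third level in the series brings a barrier of 12.9 kcal/mol in electronic energy above the separated molecules at M06-2X/6-31G(d)//B3LYP-D3(BJ)/def2-SVP in the gas phase. The fourth yields a barrier of 13.4 kcal/mol in electronic energy above the separated molecules at M06-2X/6-311+G(d,p)//B3LYP-D3(BJ)/def2-SVP in the gas phase. The fifth and last comes out with a barrier of 14.7 kcal/mol in electronic energy above the separated molecules at M06-2X/def2-TZVP//B3LYP-D3(BJ)/def2-SVP in the gas phase.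

Now the two ends of the step, taken in the same order of levels. The series opens with a reaction energy that comes to -76.6 kcal/mol in electronic energy between the separate, relaxed molecules of the two sides at B3LYP-D3(BJ)/def2-SVP in the gas phase. Then comes a reaction energy that comes to -76.9 kcal/mol in electronic energy between the separate, relaxed molecules of the two sides at B3LYP-D3(BJ)/6-31G(d)//B3LYP-D3(BJ)/def2-SVP in the gas phase. The third level brings a reaction energy that comes to -79.2 kcal/mol in electronic energy between the separate, relaxed molecules of the two sides at M06-2X/6-31G(d)//B3LYP-D3(BJ)/def2-SVP in the gas phase. The fourth yields a reaction energy that comes to -75.4 kcal/mol in electronic energy between the separate, relaxed molecules of the two sides at M06-2X/6-311+G(d,p)//B3LYP-D3(BJ)/def2-SVP in the gas phase. The fifth ends the series with a reaction energy that comes to -75.9 kcal/mol in electronic energy between the separate, relaxed molecules of the two sides at M06-2X/def2-TZVP//B3LYP-D3(BJ)/def2-SVP in the gas phase.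

Last come the shifts of the barrier against the geometry's own level, in the same order. For the single point that opens this list, in electronic energy in the gas phase, the change from B3LYP-D3(BJ)/def2-SVP to B3LYP-D3(BJ)/6-31G(d)//B3LYP-D3(BJ)/def2-SVP moves the barrier, counted from the separated molecules, by 0.1 kcal/mol: the two values count as about the same. Next in the order, in electronic energy in the gas phase, the change from B3LYP-D3(BJ)/def2-SVP to M06-2X/6-31G(d)//B3LYP-D3(BJ)/def2-SVP raises the barrier, counted from the separated molecules, by 4.0 kcal/mol. Then, in electronic energy in the gas phase, the change from B3LYP-D3(BJ)/def2-SVP to M06-2X/6-311+G(d,p)//B3LYP-D3(BJ)/def2-SVP raises the barrier, counted from the separated molecules, by 4.5 kcal/mol. To close the series, in electronic energy in the gas phase, the change from B3LYP-D3(BJ)/def2-SVP to M06-2X/def2-TZVP//B3LYP-D3(BJ)/def2-SVP raises the barrier, counted from the separated molecules, by 5.8 kcal/mol.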